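`COC(=O)[C:3](/[CH:6]=[N:4]/c1ccccc1F)=[N+:5]=[N-:9]`

Which of the bonds N4-N9, C6-C3, N4-C6 and N5-N9 are made, and which are broken, in `COC(=O)[C:3](/[CH:6]=[N:4]/c1ccccc1F)=[N+:5]=[N-:9]>>COC(=O)[c:3]1[cH:6][n:4](-c2ccccc2F)[n:9][n:5]1`?

The step drawn here, read from left to right, is a ring closure of an alpha-diazoimine to a 1,2,3-triazole.

What happens to each of these bonds? N4-N9 forms, joining two atoms that share no bond in the reactant. It is the one new bond of the step, and no bond breaks outright. C6-C3 is drawn as a single bond in the reactant and gains double-bond character. N4-C6 is the imine double bond of the reactant and drops to a single bond when the ring is drawn with alternating bonds, as does the C3-N5 double bond of the diazo group. N5-N9 is the link inside the diazo group, and it stays a bond between the same two nitrogens.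

What does the reactant carry at these atoms? It is an open chain of five atoms in a row: N9, N5, C3, C6, N4. C3 bears the methyl ester group and is bonded to the diazo group through N5. The formal plus charge stands on N5 and the formal minus charge on the end atom N9. C6 bears one hydrogen. N4 bears a phenyl ring with a fluorine on the ring carbon next to the one attached to N4.

What is new in the product? It holds a five-membered ring of two carbons and three nitrogens, closed between the two ends of that chain. The ring nitrogens N5 and N9 are bare of substituents and of formal charge, while C3 keeps the ester group, C6 its hydrogen and N4 the fluorophenyl group.

Both barriers are electronic energies in the gas phase, counted from the reactant at its lowest located minimum, on geometries from B3LYP-D3(BJ)/def2-SVP.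

6.3 kcal/mol at B3LYP-D3(BJ)/def2-SVP, 9.1 kcal/mol at ωB97M-V/def2-TZVP: this step's barrier moves by +2.8 kcal/mol between the two.

The class's own record, 65 steps computed alike: a median move of +1.9 kcal/mol, eight of ten from +0.4 kcal/mol to +2.6 kcal/mol: this step lies over the upper end of that span.

In eight of ten or more of these steps the class's median, added to the barrier at B3LYP-D3(BJ)/def2-SVP, gave the barrier at ωB97M-V/def2-TZVP to within 1.5 kcal/mol: on a next step of the class computed alike allow for that much.

This step's own sum, 8.2 kcal/mol, misses its barrier at ωB97M-V/def2-TZVP by 0.9 kcal/mol: within the allowance; the allowance is the longer of the span's two sides, so a step beyond the span's nearer end can still lie within the allowance; without the median added the miss is 2.8 kcal/mol; this step is one of the 65 steps counted.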